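Take the ring as drawn, `C[C@H:8]1[CH:9]=[C:3](c2ccccc2F)[CH2:2][S:7]1(=O)=O`. It has five ring atoms, one of them sulfur, and that sulfur carries two oxygens. S7 is bonded to two carbons, and they differ. C8 holds a methyl group and one hydrogen, and it is a stereocentre with one configuration in the drawing. C2 holds two hydrogens. The neighbours differ as well. Next to C8 stands C9, with one hydrogen and a double bond to C3. Next to C2 stands C3, which bears the phenyl ring, and that ring has a fluorine on the carbon beside its point of attachment. Each of the two carbon-sulfur bonds thus has its own surroundings.

Take the sulfur and its two oxygens out of the ring and the carbons are left as an open chain. There are two ways to draw that change: `C[C@H:8]1[CH:9]=[C:3](c2ccccc2F)[CH2:2][S:7]1(=O)=O>>C/[CH:8]=[CH:9]\[C:3](c1ccccc1F)=[CH2:2].O=[S:7]=O` and `C[C@H:8]1[CH:9]=[C:3](c2ccccc2F)[CH2:2][S:7]1(=O)=O>>C/[CH:8]=[CH:9]/[C:3](c1ccccc1F)=[CH2:2].O=[S:7]=O`. The list of bonds is the same for both. C8-S7 breaks and C2-S7 breaks, C8-C9 rises to a double bond, C3-C2 rises to a double bond, and C9-C3 drops to a single bond. Both paths release `O=S=O`. The fork lies in the chain: the Z-alkene `[CH2:2]=[C:3](/[CH:9]=[CH:8]\C)c1ccccc1F` has the methyl group and C3 on the same side of the C8-C9 double bond, and the E-alkene `C=C(/C=C/C)c1ccccc1F` has them on opposite sides.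

That leaves several things open. How long are the two carbon-sulfur bonds at each transition state? How high is each barrier from the shared starting ring, and by how much do the two differ? How do the two product sides compare?

Along the Z-alkene path the ring stretches toward its saddle point, where C2-S7 at the Z-alkene transition state, 2.17 Å, is shorter than C8-S7, 2.50 Å. The E-alkene path reaches its own saddle point, where C2-S7 at the E-alkene transition state, 2.14 Å, is shorter than C8-S7, 2.46 Å.

Now the heights of these two saddle points. The level is ωB97M-V/def2-TZVP//B3LYP-D3(BJ)/def2-SVP in the gas phase and the energies are given in electronic energy, unless something else is named; a barrier is counted from the reactant at its lowest located minimum. Both paths leave the one ring `C[C@H]1C=C(c2ccccc2F)CS1(=O)=O`, and for this pair from the E-alkene path to the Z-alkene path the barrier in electronic energy above the reactant at its lowest located minimum at ωB97M-V/def2-TZVP//B3LYP-D3(BJ)/def2-SVP in the gas phase goes up by 6.2 kcal/mol, from 32.6 kcal/mol to 38.8 kcal/mol. With both heights in place, the E-alkene path is favoured over the Z-alkene path, of the paths computed.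

At the far end of each path stand the opened chain and the released gas, apart from each other. For these two product sides, the reaction energy in electronic energy between the separate, relaxed molecules of the two sides at ωB97M-V/def2-TZVP//B3LYP-D3(BJ)/def2-SVP in the gas phase on the E-alkene path, 18.3 kcal/mol, is lower than that on the Z-alkene path, 21.1 kcal/mol.

What sets the two saddle points apart? Start with the bond to the carbon that holds the methyl group: C8-S7 at the Z-alkene transition state, 2.50 Å, is longer than that bond at the E-alkene transition state, 2.46 Å. How far has each bond changed on its way from ring to products? The bond orders are of Wiberg's kind, in the IAO basis, at B3LYP-D3(BJ)/def2-SVP. On the E-alkene path, which of the two bonds to S7 has come further? C8-S7 is further along than C2-S7 at the E-alkene transition state. Setting the two paths side by side on that measure, the two paths are about the same in the share of its change in bond order that C8-S7 has made and the share of its change in bond order that C2-S7 has made, all at the transition state. As for where the saddle point stands between ring and products, the transition state is central in both paths.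

The method that produced the geometries gives its own pair of barriers, and there the barrier in electronic energy above the reactant at its lowest located minimum at B3LYP-D3(BJ)/def2-SVP in the gas phase on the Z-alkene path, 24.1 kcal/mol, is higher than that on the E-alkene path, 19.8 kcal/mol.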